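In both reactants, `C[c:1]1[n:3][n:9][n:4](-c2cccc(-c3ccoc3)c2)[n:2]1` and `CC(=O)c1cccc(-[n:4]2[n:9][n:3][c:1](C)[n:2]2)c1`, a methyl group sits on C1 and an aryl ring sits on N4. The ring that carries them is five-membered, with four nitrogens and one carbon. The reaction of the 3-furyl member, `C[c:1]1[n:3][n:9][n:4](-c2cccc(-c3ccoc3)c2)[n:2]1>>C[C:1]#[N+:2][N-:4]c1cccc(-c2ccoc2)c1.[N:3]#[N:9]`, breaks C1-N3 and N4-N9. N3 and N9 leave as dinitrogen. C1, N2 and N4 remain as an open chain, drawn with a triple bond between C1 and N2, a formal positive charge on N2 and a formal negative charge on N4. The methyl group, the aryl ring and the atoms of the fragmenting ring are common to both members. The one change lies on the aryl ring, meta to the carbon that bears N4: a 3-furyl group in one member, an acetyl group in the other. This group stands on no atom that changes a bond, and on no atom next to one.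

From the structures one would expect N4 to take on partial negative charge as N4-N9 stretches. The forecaster reasoned that a group able to pull electron density out of the aryl ring should stabilise that charge. It judged the acetyl group to be such a group. The acetyl group should act from the meta position mainly by induction and field effect. To the forecaster the 3-furyl group would be mainly a spectator. It expected a lower barrier for the acetyl member. The forecaster reasoned that the meta position would limit the gap.

The level is ωB97M-V/def2-TZVP//B3LYP-D3(BJ)/def2-SVP in the gas phase and the energies are given in electronic energy, unless something else is named; a barrier is counted from the minimum at the reactant end of the path. On the direction of the effect, the blind forecast that the acetyl member would have the lower barrier holds: the barrier in electronic energy above the minimum at the reactant end of the path at ωB97M-V/def2-TZVP//B3LYP-D3(BJ)/def2-SVP in the gas phase for the 3-furyl member, 46.9 kcal/mol, is higher than that for the acetyl member, 45.6 kcal/mol. Concerning the size of the difference, the blind forecast of 0.7 kcal/mol for the gap by which the acetyl member would lie below the other, both barriers taken in electronic energy above the minimum at the reactant end of the path at ωB97M-V/def2-TZVP//B3LYP-D3(BJ)/def2-SVP in the gas phase, came out 0.6 kcal/mol too small, which counts as a hit. Stated from one member to the other, the barrier in electronic energy above the minimum at the reactant end of the path at ωB97M-V/def2-TZVP//B3LYP-D3(BJ)/def2-SVP in the gas phase of the acetyl member lies 1.3 kcal/mol below that of the 3-furyl member.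

The transition states come next. N4 bears the aryl ring, and the bond to ask about at this point is N4-N9, and then C1-N3. Bond orders are Wiberg bond orders in the IAO basis, at B3LYP-D3(BJ)/def2-SVP. The two members are about the same in the mean share of their change in bond order that the two breaking bonds have made, the share of its change in bond order that C1-N3 has made, the share of its change in bond order that N4-N9 has made and the synchronicity, all at the transition state. As to where the saddle point lies on the path, the transition state is late in both members.

The step ends in the open chain and dinitrogen, and the reaction energy in electronic energy between the minima at the two ends of the path at ωB97M-V/def2-TZVP//B3LYP-D3(BJ)/def2-SVP in the gas phase for the 3-furyl member, 20.4 kcal/mol, is higher than that for the acetyl member, 18.2 kcal/mol.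

Two numbers from the level used for the geometries close the comparison. The calculation gives a 39.4 kcal/mol barrier in electronic energy above the minimum at the reactant end of the path at B3LYP-D3(BJ)/def2-SVP in the gas phase for the 3-furyl member. Beside it stands a 38.1 kcal/mol barrier in electronic energy above the minimum at the reactant end of the path at B3LYP-D3(BJ)/def2-SVP in the gas phase for the acetyl member.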